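`[CH3:6][OH:7].COc1cccc(C[CH:2]=[O:8])c1>>[CH2:6]=[O:7].COc1cccc(C[CH2:2][OH:8])c1`

`[CH3:6][OH:7].FC[CH:2]=[O:8]>>[CH2:6]=[O:7].FC[CH2:2][OH:8]`

The pair shown is made of two reactions of a single class: from left to right as drawn, an uncatalysed transfer of two hydrogens from an alcohol to a carbonyl group each time.

The single change between the two structures is one group: a 3-methoxyphenyl ring in the 3-methoxyphenyl member, a fluorine atom in the fluoro member. Each left-hand side holds methanol, in which C6 carries H6 and O7 carries H7, and an aldehyde, in which C2 is the carbonyl carbon and O8 the carbonyl oxygen. Each right-hand side holds formaldehyde, made of C6, O7 and two hydrogens on C6, and a primary alcohol, in which C2 carries the former H6 and O8 carries the former H7. Two bonds are new on the right-hand side in both members: H6-C2 and H7-O8. Two are gone: H6-C6 and O7-H7. C6-O7 rises to a double bond, and C2-O8 drops to a single bond. The changed group is bonded to the methylene carbon attached to C2, in the aldehyde and in the alcohol alike: one carbon lies between the group and C2, an atom whose bonds change. In the 3-methoxyphenyl member, the methoxy group stands on the ring, meta to the ring carbon bonded to that methylene carbon.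

Reaction energies are ranked with their signs, the more negative being the lower, and not ranked at 1.0 kcal/mol or less apart; for both members the reaction energy is taken between the separate, relaxed molecules of the two sides, right-hand side less left-hand side; the level B3LYP-D3(BJ)/def2-SVP and electronic energy are common to the four reaction energies; structures are not part of the comparison: reactants and products are the gas-phase ones in both media.

The reaction energies in the gas phase are 3.0 kcal/mol (the 3-methoxyphenyl member) and 0.1 kcal/mol (the fluoro member), so that the fluoro member lies 2.9 kcal/mol lower.

Taken in a conductor-like polarizable continuum model of toluene, the reaction energy is 3.6 kcal/mol in the 3-methoxyphenyl member's case and 0.4 kcal/mol in the fluoro member's, so that the fluoro member lies 3.2 kcal/mol lower.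

Run the fluoro member's reaction forwards and the 3-methoxyphenyl member's backwards, on paper: the energy of that exchange is the fluoro member's reaction energy less the 3-methoxyphenyl member's.

From the gas phase to the conductor-like model of toluene, +0.6 kcal/mol is the shift of the 3-methoxyphenyl member's reaction energy and +0.3 kcal/mol that of the fluoro member's; the difference between the two changes by 0.3 kcal/mol, from -2.9 kcal/mol to -3.2 kcal/mol.

From 215 reactions of this class 242 pairs were formed and counted: 0.3 kcal/mol is the median size of a difference's change, 0.5 kcal/mol that of a reaction energy's shift; in eight pairs out of ten the change is 0.6 kcal/mol or less; ranking is possible in the gas phase for 153 pairs: in the conductor-like model of toluene the ranking comes out the same in 146, opposite in none, too close to call in 7; that count includes this pair.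

If the pair is a new one of this class, the difference in the conductor-like model of toluene can be put equal to the one in the gas phase, a rule that is off by 0.6 kcal/mol or less eight times out of ten; the lower member stays the lower in 146 of 153 pairs that can be ranked; for a single reaction energy the median shift is 0.5 kcal/mol, above the difference's 0.3 kcal/mol yet under two times that; the 0.6 kcal/mol reflects how the differences scatter, not how accurate the continuum model is.

The rule, applied to this pair, misses by 0.3 kcal/mol, within the 0.6 kcal/mol allowed; and the fluoro member keeps the lower reaction energy from the gas phase to the conductor-like model of toluene.

How often such an estimate holds was counted on some computed cases of the class; for further cases it may hold less often.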